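`C[CH:6]=[C:1]=O.COc1ccccc1[CH:2]=[O:3]`

Bonds to make: C6-C2 forms, and C1-O3 forms. Nothing is cut outright: C6-C1, the carbon-carbon double bond of the ketene, drops to a single bond, and C2-O3, the double bond of the aldehyde, drops to a single bond. The whole change as drawn, with the reacting atoms labelled: `C[CH:6]=[C:1]=O.COc1ccccc1[CH:2]=[O:3]>>COc1ccccc1[C@@H:2]1[C@H:6](C)[C:1](=O)[O:3]1`.

One reactant is methylketene, `C[CH:6]=[C:1]=O`. Its atoms are easy to walk through: C6 carries the methyl group and one hydrogen, and C1 is bonded to C6 and to the terminal oxygen, with nothing else on it. That terminal oxygen has no label of its own.

The other reactant is `COc1ccccc1[CH:2]=[O:3]`, a benzaldehyde with a methoxy group in the ortho position. C2 is the aldehyde carbon, carrying one hydrogen and the benzene ring. O3 is the aldehyde oxygen, bonded to C2 alone. The methoxy group stands on the ring carbon next to the one attached to C2, so it sits on neither reacting atom.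

The product is `COc1ccccc1[C@@H:2]1[C@H:6](C)[C:1](=O)[O:3]1`, a lactone. Its ring has four atoms: three carbons and one oxygen. Going round it from the carbonyl carbon: C1, C6, C2, O3, and back to C1. Now the groups. The methyl group stays on C6, which keeps its one hydrogen. The methoxy-bearing benzene ring stays on C2, which also keeps its hydrogen, so these two substituents end up on neighbouring ring carbons. The terminal oxygen of the ketene stays on C1 as the lactone's carbonyl oxygen, and O3 is now the ring oxygen. C2 and C6 are both drawn as stereocentres in the product.

40 reactions that we have computed ourselves make up a card of this reaction's class: each, as drawn, a [2+2] cycloaddition of a ketene with a carbonyl compound to a beta-lactone, each with a path that joins its two ends; all of them pair a monosubstituted ketene with an aromatic aldehyde; the card was counted without this reaction, of which the same holds. Energies are electronic energies at ωB97M-V/def2-TZVP//B3LYP-D3(BJ)/def2-SVP in the gas phase; a barrier counts from the separated molecules. From 12.4 kcal/mol to 24.0 kcal/mol run the middle eight tenths of the card's barriers; their median, 19.0 kcal/mol, is what the card estimates for this reaction. Tried on its own members, each left out in turn, the median of the others misses the calculated barrier by 3.7 kcal/mol on the mean; 30% of these estimates lie within two kcal/mol. This reaction's barrier from the calculation itself is 23.0 kcal/mol. That lies inside the span of the card's middle eight tenths. At 4.0 kcal/mol too low, the estimate's miss is about as large as the card's mean error of 3.7 kcal/mol. At the saddle point, C6-C2: between 2.45 Å and 2.60 Å in eight of ten of the card's reactions, 2.54 Å in their median, which is the estimate, 2.53 Å in the calculation, 0.01 Å apart; C1-O3: between 1.62 Å and 1.78 Å in eight of ten of the card's reactions, 1.70 Å in their median, which is the estimate, 1.66 Å in the calculation, 0.04 Å apart. C6-C2 is the longer of the two forming bonds in the card's estimate and in the calculation alike. By how far its bonds have changed, this is an early transition state.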